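Two bonds have to break in `CC[c:2]1[n:9][n:4](C)[c:6](=O)[o:8]1>>CC[C:2]#[N+:9][N-:4]C.O=[C:6]=[O:8]`: C2-O8 and N4-C6. As drawn, from left to right, this step is a loss of carbon dioxide from a 1,3,4-oxadiazol-2(3H)-one to a nitrile imine. The reactant is a five-membered ring, closed through C2, N9, N4, C6 and O8. C2 bears an ethyl group and is drawn with a double bond to N9; N4 bears a methyl group; C6 bears a carbonyl oxygen outside the ring; O8 bridges C6 and C2. C6 departs with both oxygens, and C6-O8 rises to a double bond in the carbon dioxide. The remaining chain runs from the ethyl group through C2 and N9 to N4. C2-N9 is a triple bond in this product, N9 carries a formal positive charge, and N4 carries a formal negative charge. Barriers are told in electronic energy, at B3LYP-D3(BJ)/def2-SVP; every structure stays as optimised in the gas phase; a solvent model changes the energy alone; barriers are heights above the reactant at its lowest located minimum. For this step a barrier of 49.2 kcal/mol in a conductor-like polarizable continuum model of acetonitrile stands beside one of 50.0 kcal/mol in the SMD (solvation model based on density) continuum model of acetonitrile; that makes a shift of +0.8 kcal/mol. Taking the 111 counted steps of the class together, the barrier shifts by a median of +0.5 kcal/mol, in eight of ten steps by +0.2 kcal/mol to +0.8 kcal/mol; this step, itself counted, lies at the upper edge of that span. As for a further step of this class, the estimate of the barrier in the SMD model of acetonitrile is the value in the conductor-like model of acetonitrile plus 0.5 kcal/mol; the margin on that is 0.3 kcal/mol, the span's greatest distance from the median; such a margin leaves each model's own error aside; the margin of this class is larger than half of its median shift (0.3 kcal/mol against 0.5 kcal/mol): in eight of ten counted steps the barrier shifts the same way, by +0.2 kcal/mol at one end and +0.8 kcal/mol at the other. With this step's own numbers the rule reads 49.2 kcal/mol plus 0.5 kcal/mol, or 49.7 kcal/mol; computed in the SMD model of acetonitrile, the barrier is 50.0 kcal/mol, a distance of 0.3 kcal/mol, inside the margin; the barrier in the conductor-like model of acetonitrile, left as it is, lies 0.8 kcal/mol from the value computed in the SMD model of acetonitrile.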